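A pyridone ring shares an edge with an isothiazolone ring, a benzene ring hangs from the pyridone by a single bond, and a piperidine ring hangs from the far side of that benzene ring through its nitrogen: `[CH2:2]1[N:3]([CH2:1][CH2:9][CH:5]([NH:6]C)[CH2:4]1)[c:7]1ccc(c[cH:8]1)-c1c(c2c(c([nH]1)=O)c([nH]s2)=O)CC`. Each of the fused rings carries a carbonyl group and a ring nitrogen bearing hydrogen, the isothiazolone nitrogen is bonded to sulfur, and the pyridone also holds an ethyl group on the carbon beside the aryl link. A neural network potential named OrbMol v2 supplied the geometries and energies. The moving part is the piperidine, read around as N3-C2-C4-C5-C9-C1 and back to N3. Its carbons C1, C2, C4 and C9 are methylene groups, and only N3 and C5 bear anything besides hydrogen. C5, across the ring from N3, carries N6, which holds a methyl group and a hydrogen. N3 is bonded to C7 of the benzene ring, with C8 beside C7, and the benzene ring stands between the moving ring and the fused pair. The motion is a piperidine ring leaving its chair. In the starting chair, does N6 point along the ring's axis or outward from its rim? The chair is the one in which N6 on C5 is axial. Is that chair the lower of the pair? Whether this chair is the lower of the two was not computed. What shape does the ring reach at the end of the step? A chair lies at the start and a twist-boat at the end. The potential imitates ωB97M-V/def2-TZVPD. Does N3 stay pyramidal through the motion, and does the link to the benzene ring stay still? At the saddle point the angle sum at N3 comes to 359°; it is about 345° in the chair and about 360° in the twist-boat. C7-N3 turns as well on the way, and the departure from flat about C7-N3 is about 5° at the saddle. How far does the ring as a whole pucker along the path? The ring's puckering amplitude goes from 0.57 Å in the chair to 0.61 Å at the saddle and to 0.74 Å in the twist-boat. How high is the barrier to this passage? Barriers count from the first minimum, in gas-phase electronic energy. The path from chair to twist-boat crosses a saddle point 5.6 kcal/mol above the start. One initial conformer stands behind the barrier. The step ends 2.7 kcal/mol above its start, leaving a return barrier of 2.9 kcal/mol. The other chair lies beyond this step and was left out.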